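We put the moving bond on the board first: a single bond between two aromatic rings, drawn here in two molecules. In `[n:2]1n(c[c:3]([c:6]1-[c:1]1[c:9](Cl)ccc[cH:5]1)/[CH:7]=C1/C(N=C(S1)Nc1ccc(cc1OC)OC)=O)-c1ccccc1`, case A, that bond is C6-C1, running from a five-membered ring with two adjacent nitrogens to a benzene ring. In `C(c1ccc(cc1)-c1c[cH:17][c:14]([c:10](c1)[Cl:16])-[c:13]1[n:18]c(C(=O)N)c(C)n[c:15]1[CH3:11])C(=O)O`, case B, it is C13-C14, running from a six-membered ring with two nitrogens opposite each other to a benzene ring. Each shows a rotation about the bond between two aromatic rings, by way of the flat form. What is alike is the pattern at the bond: each benzene ring has a halogen on one flank, and each partner ring has a nitrogen on one flank and a carbon with a group on the other. What differs is the partner ring, five-membered against six-membered, and the group on that carbon. The source of both geometries and energies is OrbMol v2 (a neural network potential). Next to the axis of case A, C9 bears a chlorine, C5 bears a hydrogen, C3 bears an alkene or imine carbon and N2 is bare. In the flat form of case A C3 lines up with C5, and N2 with C9. Now we look at the group on C3: C7 carries one hydrogen, H7, and is double-bonded into a five-membered ring holding sulfur, while H5 sits on C5. C7-C3 of case A turns as well on the way. The twist of one ring against the other of case A reads 9° at the transition state, against about 60° before the turn and about 55° after the turn. Where C3 of case A passes C5, the nearest approach is H7···H5 at 1.97 Å. Energies are gas-phase electronic energy, counted from the starting form. We read a climb of 6.7 kcal/mol to the saddle point for case A. Each barrier comes from one starting conformer only. The end minus the start of case A is 0.6 kcal/mol, too little to call one the lower. We move across the board to the other drawing, where the group on the carbon flank holds a single carbon. Next to the axis of case B, C15 bears a methyl group, N18 is bare, C10 bears a chlorine and C17 bears a hydrogen. Going through the plane brings C15 of case B past C17 and N18 past C10. We label the hydrogens that meet: H11 belongs to the methyl group and H17 to C17. Before the turn the twist of one ring against the other of case B is about 75°, at the transition state 1°, after the turn about 75°. Where C15 of case B passes C17, H11···H17 closes to 1.94 Å in the transition structure. Where N18 of case B passes C10, the nearest approach is N18···Cl16 at 2.87 Å. Here the board carries a climb of 12.1 kcal/mol to the saddle point for case B. The end of case B lies at 0.1 kcal/mol against the start, which counts as level. We now set the two climbs side by side. From case A to case B the barrier goes up by 5.4 kcal/mol. We also look beyond the two rings at the axis, to the sulfur ring of case A and the acid-bearing ring of case B. These molecules differ in more than the groups beside the axis. A limit stays written beside the comparison. Each molecule has one computed saddle point here, and more may exist. We add one last note under the energies. The potential stands in for ωB97M-V in def2-TZVPD.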